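In `C[N+:10](=[CH2:2])[C-:9](c1ccco1)[CH:4]=[C:6](C)[CH3:3]>>C[N:10]([CH3:2])/[C:9](c1ccco1)=[CH:4]\[C:6](C)=[CH2:3]`, a furan ring sits on C9, a methyl group sits on N10, and C6 carries a methyl group beside the methyl carbon C3.

The step drawn here, read from left to right, is a [1,6] shift of hydrogen from a methyl group, cis to the dipole on the far carbon of the vinyl group, to the methylene end of a vinyl azomethine ylide, giving an N-methyl-1-aminodiene.

What does the reactant hold at its reacting atoms? C2 is a methylene carbon joined by a double bond to N10, which bears the formal positive charge. C9 bears the formal negative charge and is bonded to N10, the furan ring and C4. C4 carries one hydrogen and a double bond to C6. H3 is one of the three hydrogens on C3.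

What links the two carbons that exchange H3? C3 and C2 are the ends of a chain of six heavy atoms: C3, C6, C4, C9, N10, C2.

Which bonds change? H3-C3 breaks and H3-C2 forms. C3-C6 rises to a double bond, and C4-C9 rises to a double bond. C6-C4 drops to a single bond, and N10-C2 drops to a single bond.

What is new in the product? It is neutral: N10 is an amine nitrogen bearing two methyl groups, one of them C2, and C3 is a methylene end on C6.

One level throughout, B3LYP-D3(BJ)/def2-SVP, gas phase, geometries and harmonic frequencies included; in this class one molecule passes through the saddle point; each barrier is taken from the reactant at its lowest located minimum. Zero-point energy is what a molecule's vibrations keep at absolute zero; a barrier takes in its change from starting point to saddle point.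

With zero-point energy the barrier of this step reads 5.3 kcal/mol, in electronic energy 7.3 kcal/mol: they differ by the correction, -2.0 kcal/mol. The class is counted over 127 steps: their median correction is -1.6 kcal/mol, and four in five of them fall between -2.1 kcal/mol and -1.2 kcal/mol; the step told here lies inside that range.

The electronic barrier of a further step, lowered by 1.6 kcal/mol, estimates the barrier with zero-point energy; the margin, 0.5 kcal/mol, was enough for at least four in five counted steps. Applied here the rule yields 5.7 kcal/mol, the calculation 5.3 kcal/mol; that leaves 0.4 kcal/mol, which is inside the margin.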